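What can be read off the drawing alone? The reactant is `[H]/[N:5]=[C:8](/[CH:3]=[CH:7]/N)[NH2:1]`. C8 carries the imine nitrogen N5 and the amino nitrogen N1, and it is bonded to C3. C3 is doubly bonded to C7, and C7 bears an amino group of its own. The product is `N[CH:7]([CH:3]=[C:8]=[NH:5])[NH2:1]`. There N1 sits on C7, which now carries two amino groups and one hydrogen, while C8 stands between C3 and N5 with a double bond drawn to each.

Which bonds must change? N1-C7 forms. C8-N1 breaks. C3-C7 drops to a single bond, and C8-C3 rises to a double bond. The atoms N1, C8, C3 and C7 make up a ring of four at the transition state, and N5 stands outside it.

What would one expect from these structures? The forecaster reasoned that the amino group migrates across the three carbons through a bridged arrangement, partly bonded to both ends. It reasoned that such a shift has no favourable orbital pathway and that the lone pair on N1 should find C7 a poor place to attack. On the height of the barrier, the forecaster concluded that it should be that of a forbidden shift of a heteroatom. The forecaster thought that the product would lie above the reactant, so the transition state should look like the product. It reasoned that N1 would leave C8 and only then bind to C7. The forecaster pictured a single migration over one saddle, and it expected no plateau on the way.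

Before any number can be weighed, its conventions have to be known: the level is B3LYP-D3(BJ)/def2-SVP in the gas phase and the energies are given in electronic energy, unless something else is named; a barrier is counted from the minimum at the reactant end of the path. Likewise, bond orders are Wiberg bond orders in the IAO basis.

Where do the atoms stand at the start of the stretch in which the bonds change, and what has been paid by then? In the calculation, 1% into the stretch of the path in which the bonds change, the electronic energy at B3LYP-D3(BJ)/def2-SVP in the gas phase stands at 27.5 kcal/mol above the minimum at the reactant end of the path; N1-C7 is 2.39 Å long (bond order 0.05), C8-N1 is 1.44 Å long (1.05).

How high is the top? The path crests with a barrier of 54.9 kcal/mol in electronic energy above the minimum at the reactant end of the path at B3LYP-D3(BJ)/def2-SVP in the gas phase. Does a second functional on the same geometry say something else? It returns a barrier of 54.0 kcal/mol in electronic energy above the minimum at the reactant end of the path at ωB97M-V/def2-TZVP//B3LYP-D3(BJ)/def2-SVP in the gas phase. As for the height, the blind forecast of 55.0 kcal/mol for the barrier in electronic energy above the minimum at the reactant end of the path at B3LYP-D3(BJ)/def2-SVP in the gas phase was 0.1 kcal/mol too high, which counts as a hit.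

Where along the stretch does this top lie? The computed path says that the transition state comes at 47% of the stretch of the path in which the bonds change. On its position: the blind forecast that the transition state would be late does not hold: judged by how far the bond changes have come, the transition state is central.

What must be known next is how the two bonds to N1 compare at the saddle. There, at the transition state, C8-N1 is less advanced than N1-C7. The midpoints of the two changes can be asked for as well: N1-C7 is half changed at 41% of the stretch of the path in which the bonds change, whereas C8-N1 is half changed at 68% of that stretch. The blind forecast that C8-N1 would change before N1-C7 along the path does not hold: along the path C8-N1 lags behind N1-C7.

What does the four-membered arrangement look like beyond the top, on the product side? The two distances from N1 are again the thing to watch: 75% into the stretch of the path in which the bonds change, the electronic energy at B3LYP-D3(BJ)/def2-SVP in the gas phase stands at 50.7 kcal/mol above the minimum at the reactant end of the path; N1-C7 is 1.54 Å long (bond order 0.87), C8-N1 is 1.87 Å long (0.41).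

One question remains, namely whether the path shows any pause between its ends. Regarding its shape, the blind forecast that the path would run in one stage holds: the path has a single stage.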